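Both paths start from the same two molecules, `[CH2:7]=[N+:6]=[N-:5]` and `C[C:3]#[C:4]c1ccc(Br)cc1`. The three-atom chain runs from the methylene carbon C7 through N6, which carries the formal positive charge, to the terminal N5, which carries the formal negative charge. The alkyne has its triple bond between C3 and C4, with a methyl group on C3 and a para-bromophenyl ring on C4.

On either path the chain adds across the triple bond through its two ends. Two bonds form, one from C7 and one from N5, and a ring of five atoms closes in the same step. C7-N6 drops to a single bond, and C3-C4 stays in the ring as a double bond. The methyl group remains on C3 and the bromophenyl ring on C4.

The two alkyne carbons carry different substituents, so the two ends of the chain can pair with them in two ways. That is the fork.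

Path 2 is drawn as `[CH2:7]=[N+:6]=[N-:5].C[C:3]#[C:4]c1ccc(Br)cc1>>C[C:3]1=[C:4](c2ccc(Br)cc2)[CH2:7][N:6]=[N:5]1`. Here C7-C4 forms and N5-C3 forms. The methylene carbon ends up on the aryl-bearing carbon and N5 on the methyl-bearing one, in the ring `C[C:3]1=[C:4](c2ccc(Br)cc2)[CH2:7][N:6]=[N:5]1`. Read around that ring, the atoms run C3, C4, C7, N6, N5 and back to C3.

Path 1 is drawn as `[CH2:7]=[N+:6]=[N-:5].C[C:3]#[C:4]c1ccc(Br)cc1>>C[C:3]1=[C:4](c2ccc(Br)cc2)[N:5]=[N:6][CH2:7]1`. There C7-C3 forms and N5-C4 forms. The pairing is the reverse: the methylene carbon ends up on the methyl-bearing carbon and N5 on the aryl-bearing one, in the ring `C[C:3]1=[C:4](c2ccc(Br)cc2)[N:5]=[N:6][CH2:7]1`. Read around this ring, the atoms run C3, C4, N5, N6, C7 and back to C3.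

The open questions are these. How far have the new bonds come at each transition state? How high is each barrier, and do the two barriers separate the paths? How evenly do the two new bonds of a path change?

Take path 2 up to its transition state, where the reacting atoms form a ring of five atoms. How far have C7-C4 and N5-C3 come there? The bond orders are of Wiberg's kind, in the IAO basis, at B3LYP-D3(BJ)/def2-SVP. In these terms, C7-C4 has made 29% of its change in bond order at the transition state of path 2, and N5-C3 has made 23% of its change in bond order.

Path 1 also has a ring of five reacting atoms at its transition state, built from the other pairing. Its new bonds are C7-C3 and N5-C4. C7-C3 has made 33% of its change in bond order at the transition state of path 1, and N5-C4 has made 18% of its change in bond order.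

With both saddle points in view, the next question is their height. Unless something else is named, an energy here is an electronic energy at ωB97M-V/def2-TZVP on geometries from B3LYP-D3(BJ)/def2-SVP in the gas phase and a barrier is counted from the complex of the two partners. How high does each path stand? The barrier in electronic energy above the complex of the two partners at ωB97M-V/def2-TZVP//B3LYP-D3(BJ)/def2-SVP in the gas phase on path 1, 22.8 kcal/mol, and that on path 2, 22.5 kcal/mol, are about the same.

Does that pair of barriers separate the two pairings? Between the two saddle points, the barrier in electronic energy above the complex of the two partners at ωB97M-V/def2-TZVP//B3LYP-D3(BJ)/def2-SVP in the gas phase of path 2 and that of path 1 lie 0.3 kcal/mol apart, which counts as about the same. For the fork itself, path 2 and path 1 lie too close to name a winner.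

Where on the way from the complex to the ring do the two transition states stand? The transition state is early in both paths. For the forming bonds as a pair, the mean share of their change in bond order that the two forming bonds have made at the transition state of path 1, 26%, and that at the transition state of path 2, 26%, are about the same.

How evenly do the two forming bonds of a path change? The quantity for that is the synchronicity, and the synchronicity at the transition state of path 1, 0.71, is smaller than that at the transition state of path 2, 0.89.

What of the two rings at the ends of the paths? The reaction energy in electronic energy between the minima at the two ends of the path at ωB97M-V/def2-TZVP//B3LYP-D3(BJ)/def2-SVP in the gas phase on path 1, -51.4 kcal/mol, and that on path 2, -51.8 kcal/mol, are about the same.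

One pair of barriers remains. Path 2 has a barrier on path 2 of 21.1 kcal/mol in electronic energy above the complex of the two partners at B3LYP-D3(BJ)/def2-SVP in the gas phase. Path 1 has a barrier on path 1 of 20.6 kcal/mol in electronic energy above the complex of the two partners at B3LYP-D3(BJ)/def2-SVP in the gas phase.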